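Notes for later, the step as drawn: `c1c(-c2cccnc2F)c(ccc1)/[CH:8]=[NH+:3]/c1ccc(cc1)OC.c1[nH:7][c:1]([cH:6]c1)C.c1cc(OP([O-])(=O)Oc2ccccc2)ccc1>>c1(OC)ccc([NH:3][C@@H:8]([C@@H:6]2C=C[NH+:7]=[C:1]2C)c2ccccc2-c2c(nccc2)F)cc1.c1ccc(cc1)OP(Oc1ccccc1)(=O)[O-]`.

On seeing these structures, the forecaster thought that C8 should be a strong electrophile and that the pyrrole should be a good nucleophile. The methyl group on C1 should stabilise the charge developing next to the attacked carbon. The phosphate should bind both nitrogen-hydrogen groups and organise the two partners. Other factors would push the opposite way. The forecaster reasoned that attack at a beta carbon would be less favourable than attack at an alpha carbon, because the resulting cation would have less delocalisation. Loss of the pyrrole ring's aromatic character should cost energy as well. The forecaster reasoned that the tight ion pair would tame the iminium, and that the charge would have to migrate away from the anion. The methoxyphenyl group on N3 should also donate into the iminium. The forecaster assumed a well-bound reactant side, and it reasoned that the barrier would be measured from a stabilised state. The forecaster judged the barrier from the balance of these factors. The forecaster pictured a central to somewhat late transition state, and it thought that the forming bond would have a length typical of cation-arene carbon-carbon bond formation.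

Now back to the drawings. C8-C6 is the new bond, N3-C8 turns into a single bond, C6-C1 drops to a single bond and C1-N7 becomes a double bond. In the product C6 carries a hydrogen, the ring is no longer aromatic and N7 bears the positive charge. The diphenyl phosphate is drawn unchanged on both sides.

What happens here is an addition of an indole or pyrrole to an iminium ion, with a phosphate beside both.

Energies and geometries were computed with a neural network potential, OrbMol v2.

Bookkeeping for the energies: the measure is gas-phase electronic energy, from the path's first minimum, save where noted; at the reactant end the molecules form one complex.

How high is the step? The calculation yields a barrier that comes to 21.5 kcal/mol. The blind guess of 15.0 kcal/mol for the barrier came out 6.5 kcal/mol too low. Next comes a reaction energy that comes to 18.0 kcal/mol from one end of the path to the other, the products lying together as an ion pair. The path started from a single initial conformer.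

Now the bonds themselves, where the bond orders are Wiberg's, from GFN2-xTB. The saddle point has a bond order of 0.50 for C8-C6 in the transition state, beside a bond order of 1.25 for N3-C8. In the ring the same structure shows a bond order of 1.18 for C6-C1 and a bond order of 1.45 for C1-N7.

For lengths, the optimised structures have C8-C6 of length 1.63 Å at the path's product end and C8-C6 measuring 1.92 Å at the saddle. The forecast of 2.10 Å for C8-C6 was 0.18 Å too long. The potential mimics ωB97M-V/def2-TZVPD. The energy of the saddle point was raised by four tenths of a kcal/mol, to agree with DFT on related steps.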